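The bonds to be made and changed between labelled atoms are read from the reaction `[CH:7]#[N+:1][NH-:2].c1ccc([C:5](c2ncco2)=[O:9])cc1>>c1ccc([C@@:5]2(c3ncco3)[NH:2][N:1]=[CH:7][O:9]2)cc1`. The step drawn here, read from left to right, is a 1,3-dipolar cycloaddition of a nitrile imine to a carbonyl group. Two bonds form: C7-O9 and N2-C5. C7 and N2 belong to one reactant, and O9 and C5 to the other. No bond breaks, and every atom of both reactants ends up in the product. C7-N1, a triple bond as drawn in the nitrile imine, is a double bond in the product. O9-C5 drops to a single bond.

The nitrile imine `[CH:7]#[N+:1][NH-:2]` is a chain of three heavy atoms, C7, N1 and N2. C7 bears one hydrogen and is triple-bonded to N1. N1 carries a formal positive charge. N2 bears one hydrogen and carries a formal negative charge. Neither end of this chain bears a carbon substituent. The carbonyl group belongs to the ketone `c1ccc([C:5](c2ncco2)=[O:9])cc1`, in which C5 is double-bonded to O9. C5 bears two rings: a phenyl ring and an oxazole ring. The oxazole ring is attached to C5 through its carbon between the ring nitrogen and the ring oxygen, and each of these two heteroatoms stands two bonds from C5. O9 bears no substituent. All the groups beyond hydrogen at the reacting atoms therefore sit on one atom, C5.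

In the product `c1ccc([C@@:5]2(c3ncco3)[NH:2][N:1]=[CH:7][O:9]2)cc1`, the carbon end of the nitrile imine is joined to the oxygen of the ketone, and its nitrogen end to the carbonyl carbon. C5, N2, N1, C7 and O9 make up a five-membered ring, with one double bond, C7-N1. N2 and C7 each keep their hydrogen, and the product carries no formal charges. C5 now has four different neighbours, O9, N2 and the two rings, and it is drawn as a stereocentre of one configuration. At the saddle point, the reacting atoms C7, N1, N2, C5 and O9 form a ring of five atoms.

At B3LYP-D3(BJ)/def2-SVP in the gas phase: electronic energies, counted from the complex of the two partners; a bond's progress is the share made of its change in Wiberg bond order between the path's two ends. This step's barrier is 11.5 kcal/mol and its reaction energy -35.5 kcal/mol. At the saddle point C7-O9 measures 1.97 Å (bond order 0.32) and N2-C5 measures 2.30 Å (bond order 0.25). The 54 steps of its class, computed alike, have a median of 26% for how far the two forming bonds have come at the saddle point, and eight of ten lie between 25% and 29%; here it is 28% on the mean: this step lies at the upper edge of that span, within a point of its end. Of these steps the half with a reaction energy of -42.9 kcal/mol or under has its saddle points at a median of 26%, the other half at 27%: within a point of each other: in this class the two halves do not part; this step is of the less downhill half. Beside two other classes computed alike, from the most downhill on, each with its median reaction energy and the median of how far the bonds have come at its saddle points: this step's own class, 54 steps: -42.9 kcal/mol, 26%; 54 steps of the kind a transfer of two hydrogens from an amine borane to an imine: -19.8 kcal/mol, 38%; 210 steps of the kind an electrocyclic ring opening of a cyclobutene: -9.5 kcal/mol, 45%. On a next step of this step's class allow for 3 points to either side of the class's median: eight of ten or more of its steps lie within that. On the same geometries the more reliable ωB97M-V/def2-TZVP gives this step a reaction energy of -46.2 kcal/mol. At ωB97M-V/def2-TZVP the median reaction energy for this step's class would be about -51 kcal/mol in place of -42.9 kcal/mol.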